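`[BH3-:7][NH3+:6].FC(F)(F)/[N:5]=[CH:2]/c1ccccc1`

The forecaster thought of one concerted step on seeing the two structures: H7 would move as a hydride onto C2, and H6 would move as a proton onto N5. Partner A is `[BH3-:7][NH3+:6]`, which bears H7, N6, B7 and H6, and partner B is `FC(F)(F)/[N:5]=[CH:2]/c1ccccc1`, which bears C2 and N5. In partner A, boron B7 carries three hydrogens and nitrogen N6 carries three. In partner B, C2 and N5 share a double bond, C2 carries the phenyl ring, and N5 carries the trifluoromethyl group. H6-N5 and H7-C2 form, H6-N6 and B7-H7 break, and C2-N5 drops to a single bond.

The forecaster reasoned that the trifluoromethyl group would pull electron density away and make N5 a poor proton acceptor. The forecaster pictured H6 still bound to N6 and only slightly stretched, with a long contact to N5. The forecaster expected a strongly exergonic reaction because a strong carbon-hydrogen bond and a nitrogen-hydrogen bond would replace a weak boron-hydrogen bond and an ammonium-type bond. The forecaster concluded that the transition state should lie early on the path. The forecaster reasoned that the free-energy barrier should be the electronic barrier plus the cost of bringing two molecules together.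

Now to the computed route: the path has a single stage. On N6, the path begins with H6-N6 measuring 1.03 Å at the reactant end of the path. The optimised structure of the transition state then has H6-N6 measuring 1.13 Å at the transition state. The forecast of 1.10 Å for H6-N6 is 0.03 Å shorter than the calculated value and counts as a hit. Over on N5, the product end of the path has H6-N5 measuring 1.02 Å at the product end of the path, and the transition state has H6-N5 measuring 1.53 Å at the transition state. The forecast of 1.65 Å for H6-N5 is 0.12 Å longer than the calculated value and counts as a hit. Along the path H6-N6 and H6-N5 change together.

The hydrogen on boron makes the other crossing. Its bond to boron goes from B7-H7 measuring 1.23 Å at the reactant end of the path to B7-H7 measuring 1.37 Å at the transition state. On the carbon side, the product end of the path has H7-C2 measuring 1.10 Å at the product end of the path, and the transition state has H7-C2 measuring 1.40 Å at the transition state.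

Next come the electrons, and the bond orders are of Wiberg's kind, in the IAO basis and the charges are IAO charges, at B3LYP-D3(BJ)/def2-SVP. The bond order of H7-C2 at the transition state, 0.42, is larger than that of H6-N5, 0.26, and the bond order of B7-H7 at the transition state, 0.51, is smaller than that of H6-N6, 0.64. Two further bonds appear in the same structure, with C2-N5 with a bond order of 1.32 at the transition state and B7-N6 with a bond order of 0.90. H7-C2 stands at 44% of its change in bond order, and B7-H7 stands at 48% of its change in bond order. On the proton side, H6-N5 stands at 25% of its change in bond order, and H6-N6 stands at 26% of its change in bond order. On average the four forming and breaking bonds stand at 36% of their change in bond order, and the structure shows a synchronicity of 0.81 at the transition state. The blind forecast that the transition state would be early holds: this is an early transition state.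

Charge crosses between the two molecules as well: partner A has given up 0.29 e of charge at the transition state, and partner B has taken up 0.29 e of charge at the transition state. On the frontier orbitals, the gap from the HOMO of partner A to the LUMO of partner B at B3LYP-D3(BJ)/def2-SVP, 5.1 eV, is smaller than the gap from the HOMO of partner B to the LUMO of partner A at B3LYP-D3(BJ)/def2-SVP, 7.5 eV.

That leaves the energies. Barriers are counted from the separated molecules; unless something else is named they are given in free energy (low modes after Grimme, 1 atm), in the gas phase, at ωB97M-V/def2-TZVP//B3LYP-D3(BJ)/def2-SVP. The calculation sets the overall change at a -28.2 kcal/mol reaction energy in free energy (low modes after Grimme, 1 atm) between the separate, relaxed molecules of the two sides at ωB97M-V/def2-TZVP//B3LYP-D3(BJ)/def2-SVP in the gas phase. The 17.9 kcal/mol of electronic energy to distort partner A, the 15.3 kcal/mol of electronic energy to distort partner B and the electronic interaction energy of -31.7 kcal/mol between them add up to the barrier of 1.5 kcal/mol in electronic energy above the separated molecules at B3LYP-D3(BJ)/def2-SVP in the gas phase. For the step as a whole, the computed answer is a barrier of 18.9 kcal/mol in free energy (low modes after Grimme, 1 atm) above the separated molecules at ωB97M-V/def2-TZVP//B3LYP-D3(BJ)/def2-SVP in the gas phase. The blind forecast of 24.0 kcal/mol for the barrier in free energy (low modes after Grimme, 1 atm) above the separated molecules at ωB97M-V/def2-TZVP//B3LYP-D3(BJ)/def2-SVP in the gas phase lies 5.1 kcal/mol over the calculated value.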